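`COC(OC)[N+:1]([CH-:2][C:3](C)=[CH2:5])=[CH2:9]`

The one bond to make is C9-C5, and the drawing has none to break outright: `COC(OC)[N+:1]([CH-:2][C:3](C)=[CH2:5])=[CH2:9]>>COC(OC)[N:1]1[CH:2]=[C:3](C)[CH2:5][CH2:9]1`. As drawn, from left to right, this step is a 1,5-electrocyclisation of a C-vinyl azomethine ylide. On the left stands an open-chain molecule carrying two formal charges. N1 is positive and has three partners: C9, a methylene end, through a double bond; C2, through a single bond; and a dimethoxymethyl group, which is a carbon with one hydrogen and two methoxy groups. C2 carries the negative charge and one hydrogen, and it is joined to C3. C3 bears a methyl group and a double bond to C5, another methylene end. On the right stands a neutral molecule with a five-membered ring made of one nitrogen and four carbons. C9-C5 closes that ring. C2-C3 rises to a double bond. N1-C9 drops to a single bond, and C3-C5 drops to a single bond as well. C5 and C9 each carry two hydrogens and no substituent. The methyl group on C3 stands next to C5, and the dimethoxymethyl group on N1 stands next to C9. Electronic energies in the gas phase are used throughout; both levels are run on one set of geometries, from B3LYP-D3(BJ)/def2-SVP; each reaction energy is taken between the reactant and the product, each at its lowest located minimum. At M06-2X/def2-TZVP this step's reaction energy is -46.0 kcal/mol; at ωB97M-V/def2-TZVP it is -49.9 kcal/mol; that is a shift of -3.9 kcal/mol. Within the class, over 124 counted steps, the shift has its median at -3.5 kcal/mol; -4.4 kcal/mol to -2.1 kcal/mol holds eight of ten; among those counted, this step lies inside that span. As to a further step of the class, take 3.5 kcal/mol off the value at M06-2X/def2-TZVP, and the result estimates that step's reaction energy at ωB97M-V/def2-TZVP; 1.4 kcal/mol is the margin, as far as that span reaches from the median; what the margin covers is the shift's spread among the counted steps, not the error of either level. For this step the rule yields -46.0 kcal/mol less 3.5 kcal/mol, that is -49.5 kcal/mol; at ωB97M-V/def2-TZVP the calculation gives -49.9 kcal/mol; the difference, 0.4 kcal/mol, is inside the margin.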